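Which way round does this nitrone add to the alkyne, and how high is the barrier each way?

Start with what the drawing shows. The nitrone is `CC[N+:5](=[CH2:3])[O-:1]`. C3 is a methylene end with two hydrogens and no other group, joined by a double bond to N5. N5 bears the ethyl group and a positive formal charge, and it is also bonded to O1, which bears the negative one. The alkyne is `Clc1cccc([C:8]#[CH:4])c1`. C4 is the terminal carbon and holds one hydrogen. C8 holds the aryl ring, whose chlorine stands meta to the triple bond.

Two bonds have to form, one at each end of the nitrone, and either end of the triple bond can meet either end of the nitrone. That gives a fork. On the path named substituted carbon at oxygen, `CC[N+:5](=[CH2:3])[O-:1].Clc1cccc([C:8]#[CH:4])c1>>CC[N:5]1[CH2:3][CH:4]=[C:8](c2cccc(Cl)c2)[O:1]1`, C3-C4 forms and O1-C8 forms, and the aryl-bearing carbon ends up bonded to O1. On the path named substituted carbon at carbon, `CC[N+:5](=[CH2:3])[O-:1].Clc1cccc([C:8]#[CH:4])c1>>CC[N:5]1[CH2:3][C:8](c2cccc(Cl)c2)=[CH:4][O:1]1`, C3-C8 forms and O1-C4 forms, and the aryl-bearing carbon ends up bonded to C3. Both products are rings of five atoms with N5 and O1 adjacent. In both, C3-N5 drops to a single bond, and the triple bond between C4 and C8 becomes a double bond.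

What would one expect from the structures alone? The forecaster reasoned, mistakenly, that the filled orbital of the nitrone would have its largest lobe on C3; in a nitrone that lobe is on the oxygen. It reasoned that the empty orbital of the alkyne would have its largest lobe on C4, because the aryl group would carry part of that orbital onto the ring. From its mistaken premise about the nitrone, the forecaster argued that matching large lobe with large lobe would favour C3-C4, and that this would force O1 onto C8. It thought that the other path would pair the small lobe on C8 with the supposed large lobe on C3. On that path the aryl ring would also stand near the ethyl group on N5. The forecaster judged that the unsubstituted C3 would keep that penalty small, and that the supposed orbital mismatch would carry the gap. The forecaster expected that the substituted carbon at oxygen path would have the lower barrier, and it guessed a figure for the gap.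

Now the calculation. The setting, unless another is named: electronic energy, ωB97M-V/def2-TZVP//B3LYP-D3(BJ)/def2-SVP, the gas phase, with a barrier measured from the separated molecules. On the ordering of the two barriers, the blind forecast that the substituted carbon at oxygen path would have the lower barrier holds: the barrier in electronic energy above the separated molecules at ωB97M-V/def2-TZVP//B3LYP-D3(BJ)/def2-SVP in the gas phase on the substituted carbon at oxygen path, 12.5 kcal/mol, is lower than that on the substituted carbon at carbon path, 13.6 kcal/mol. The blind forecast of 3.0 kcal/mol for the gap by which the substituted carbon at oxygen path would lie below the other, both barriers taken in electronic energy above the separated molecules at ωB97M-V/def2-TZVP//B3LYP-D3(BJ)/def2-SVP in the gas phase, came out 1.9 kcal/mol too large, which counts as a hit. The substituted carbon at oxygen path is favoured over the substituted carbon at carbon path, of the paths computed: the barrier in electronic energy above the separated molecules at ωB97M-V/def2-TZVP//B3LYP-D3(BJ)/def2-SVP in the gas phase of the substituted carbon at oxygen path lies 1.1 kcal/mol below that of the substituted carbon at carbon path.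

Next, let us look inside the two saddle points. One convention comes in here: by bond order is meant the Wiberg bond order in the IAO basis, by charge the IAO charge, at B3LYP-D3(BJ)/def2-SVP. At each saddle point the reacting atoms form a ring of five atoms. Turning to the distances, the optimised structure has 2.09 Å for C3-C4 and 2.29 Å for O1-C8 at the transition state of the substituted carbon at oxygen path, and at the transition state of the substituted carbon at oxygen path, C3-C4 is further along than O1-C8. The other saddle point has 2.25 Å for C3-C8 and 1.98 Å for O1-C4 at the transition state of the substituted carbon at carbon path, and O1-C4 and C3-C8 are about equally far along at the transition state of the substituted carbon at carbon path. As for position along the path, the transition state is early in both paths.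

How is the charge spread over the reacting atoms? At the methylene end, the charge on C3 at the transition state of the substituted carbon at carbon path, -0.18 e, and that at the transition state of the substituted carbon at oxygen path, -0.19 e, are about the same. At the other end of the nitrone, the charge on O1 at the transition state of the substituted carbon at oxygen path, -0.44 e, is more negative than that at the transition state of the substituted carbon at carbon path, -0.41 e. The alkyne carbons carry -0.24 e on C4 at the transition state of the substituted carbon at oxygen path and 0.01 e on C8. At the other saddle point they carry -0.12 e on C4 at the transition state of the substituted carbon at carbon path and -0.10 e on C8.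

Where do the two paths end? The reaction energy in electronic energy between the separate, relaxed molecules of the two sides at ωB97M-V/def2-TZVP//B3LYP-D3(BJ)/def2-SVP in the gas phase on the substituted carbon at carbon path, -49.8 kcal/mol, is higher than that on the substituted carbon at oxygen path, -51.0 kcal/mol. Finally, here are the barriers again, on the footing of the geometries themselves: the barrier in electronic energy above the separated molecules at B3LYP-D3(BJ)/def2-SVP in the gas phase on the substituted carbon at carbon path, 8.8 kcal/mol, is higher than that on the substituted carbon at oxygen path, 6.5 kcal/mol.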